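Bonds first, in `C[C:7](=[CH2:3])[C-:8](Br)[N+:6](C)=[CH2:2]>>C[C:7]1=[C:8](Br)[N:6](C)[CH2:2][CH2:3]1`: one new bond has to be made, C2-C3, between the two methylene ends. Nothing breaks outright. N6-C2 drops to a single bond, C7-C3 drops to a single bond, and C8-C7 rises to a double bond. The bromine stays on C8, the methyl groups stay on C7 and N6, and the formal charges on C8 and N6 are gone in the product. That product holds a ring of five atoms. As drawn, from left to right, this step is a 1,5-electrocyclisation of a C-vinyl azomethine ylide.

Before I plan around a step like this, I want a few plain answers. How high is the barrier? From which point is it counted? Does the number move when the method changes, or when a solvent surrounds the molecule?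

A number needs its terms, and here unless something else is named, an energy here is an electronic energy at ωB97M-V/def2-TZVP on geometries from B3LYP-D3(BJ)/def2-SVP in the gas phase and a barrier is counted from the reactant at its lowest located minimum. The calculation gives the ring closure a barrier that comes to 7.5 kcal/mol above the reactant at its lowest located minimum, in electronic energy at ωB97M-V/def2-TZVP//B3LYP-D3(BJ)/def2-SVP in the gas phase.

Now the start of that count. The reactant end of the path has a minimum of its own. The same saddle point shows a barrier that comes to 5.2 kcal/mol above the minimum at the reactant end of the path, in electronic energy at ωB97M-V/def2-TZVP//B3LYP-D3(BJ)/def2-SVP in the gas phase.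

Next comes the method. Level after level on the same structures (the saddle point and the minima on both sides, from B3LYP-D3(BJ)/def2-SVP), the barrier in electronic energy above the reactant at its lowest located minimum in the gas phase reads 8.1 kcal/mol at B3LYP-D3(BJ)/def2-SVP, 8.0 kcal/mol at M06-2X/6-31G(d), 9.2 kcal/mol at M06-2X/def2-TZVP, 7.4 kcal/mol at ωB97X-D/def2-SVP and 7.5 kcal/mol at ωB97M-V/def2-TZVP. Three swaps can be read one at a time. For the first, in electronic energy in the gas phase, the change from B3LYP-D3(BJ)/def2-SVP to M06-2X/6-31G(d)//B3LYP-D3(BJ)/def2-SVP moves the barrier, counted from the reactant at its lowest located minimum, by 0.1 kcal/mol: the two values count as about the same. For the second, in electronic energy in the gas phase, the change from B3LYP-D3(BJ)/def2-SVP to M06-2X/def2-TZVP//B3LYP-D3(BJ)/def2-SVP raises the barrier, counted from the reactant at its lowest located minimum, by 1.1 kcal/mol. For the third, in electronic energy in the gas phase, the change from B3LYP-D3(BJ)/def2-SVP to ωB97X-D/def2-SVP//B3LYP-D3(BJ)/def2-SVP moves the barrier, counted from the reactant at its lowest located minimum, by 0.7 kcal/mol: the two values count as about the same.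

The surroundings come last, with two continuum treatments of each of two solvents. The first solvent goes like this: the barrier, counted from the reactant at its lowest located minimum, moves by 0.1 kcal/mol on the way from the gas phase into a conductor-like polarizable continuum model of acetonitrile, at B3LYP-D3(BJ)/def2-SVP, in electronic energy: the two values count as about the same, and the barrier, counted from the reactant at its lowest located minimum, moves by 0.5 kcal/mol on the way from the gas phase into the SMD (solvation model based on density) continuum model of acetonitrile, at B3LYP-D3(BJ)/def2-SVP, in electronic energy: the two values count as about the same. For the second solvent, the barrier, counted from the reactant at its lowest located minimum, moves by 0.0 kcal/mol on the way from the gas phase into a conductor-like polarizable continuum model of toluene, at B3LYP-D3(BJ)/def2-SVP, in electronic energy: the two values count as about the same, and the barrier, counted from the reactant at its lowest located minimum, moves by 0.3 kcal/mol on the way from the gas phase into the SMD (solvation model based on density) continuum model of toluene, at B3LYP-D3(BJ)/def2-SVP, in electronic energy: the two values count as about the same.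

Now to where the step leads. The ring closure carries a reaction energy of -46.7 kcal/mol between the minima at the two ends of the path, in electronic energy at B3LYP-D3(BJ)/def2-SVP in the gas phase. The same closure shows a reaction energy of -52.8 kcal/mol between the minima at the two ends of the path, in electronic energy at ωB97M-V/def2-TZVP//B3LYP-D3(BJ)/def2-SVP in the gas phase.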